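Two aryl groups flank the reacting atoms in this reaction: `Clc1cccc(-[c:4]2[n:7][n:5][n:6](-c3ccccc3)[n:2]2)c1>>Clc1cccc([C:4]#[N+:2][N-:6]c2ccccc2)c1.[N:7]#[N:5]`. As drawn, from left to right, this step is a loss of dinitrogen from a 2,5-disubstituted tetrazole to a nitrile imine. The left-hand side is one molecule, built around a five-membered ring of one carbon and four nitrogens. Going round the ring, the atoms run C4, N7, N5, N6, N2 and back to C4. C4 is the one ring carbon. It bears a phenyl ring with a chlorine at the meta position, and its ring neighbours are N7 and N2. N6 bears a phenyl ring with no further substituent, and its ring neighbours are N5 and N2. N7, N5 and N2 carry no substituent, and the ring as drawn carries no formal charge.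

Two ring bonds break: C4-N7 and N6-N5. These two bonds share no atom. On one side of the ring, N7 and N5 lie between them as a bonded pair. On the other side lies N2, which is bonded to both C4 and N6. The bonds from C4 and N6 to their aryl groups stand outside the list of changes, and so does the link from N6 to N2.

Of the four ring nitrogens, two end up in each product. N7 and N5 form a separate molecule of dinitrogen, drawn with a triple bond between them. The other product is an open chain joining the two aryl groups: C4 is drawn with a triple bond to N2, N2 carries a formal positive charge, and N6 carries a formal negative charge.

Both barriers count from the reactant at its lowest located minimum, at B3LYP-D3(BJ)/def2-SVP, with geometries and harmonic frequencies of that level, as an ideal gas at 298.15 K and 1 atm; in this class one molecule passes through the saddle point. The Gibbs free energy of activation is the electronic barrier plus the changes in zero-point energy and thermal enthalpy, plus the entropy term, which is minus the temperature times the change in entropy. The barrier goes from 39.1 kcal/mol in electronic energy to 34.2 kcal/mol in free energy: by -4.9 kcal/mol. One molecule keeps its translation and nearly all its rotation: the entropy term alone comes to -1.9 kcal/mol. 197 reactions of the class are counted: their median correction is -4.7 kcal/mol, and four of five run from -5.0 kcal/mol to -4.1 kcal/mol; here it lies inside that range. Taking 4.7 kcal/mol off the electronic barrier of each of these reactions gave the one in free energy to within 0.6 kcal/mol in at least four cases in five: the margin to keep. What the median correction gives here, 34.4 kcal/mol, misses the computed 34.2 kcal/mol by 0.2 kcal/mol: inside the margin.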